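In `N/[CH:9]=[C:7](\N)[C:4](=O)[CH2:3]O>>N[CH:9]1[C:4](=O)[C:7]1(N)[CH2:3]O`, an amino group sits on each end of the C7-C9 double bond, and the ketone carbon C4 is bonded to C7. What changes in this step is this: two carbon-carbon bonds form, a carbon-carbon bond breaks and a carbon-carbon double bond becomes a single bond; the class of this step holds steps that start from one molecule, taken from a public data set and computed anew, that share one pattern of such changes with it. The sorting looks at the changing bonds and at which of them share an atom, at nothing beyond in the molecule; the members hold up to 10 non-hydrogen atoms. The reactant is an open chain of four carbon atoms, running C9, C7, C4, C3, with no ring in it. C9 bears one hydrogen beside its amino group. C4 carries the ketone oxygen and a hydroxymethyl group, whose methylene carbon is C3. The C3-C4 bond breaks and the C3-C7 bond forms, so that the hydroxymethyl group ends up on C7 in place of C4. The C4-C9 bond forms as well, and C7-C9 drops to a single bond. The product is a cyclopropanone whose three-membered ring consists of C4, C7 and C9. In it C4 is the ring's carbonyl carbon, now bonded to C7 and C9 alone among carbons; C7 bears an amino group and the hydroxymethyl group; C9 bears an amino group and one hydrogen. Both barriers count from the minimum at the reactant end of the path, at B3LYP-D3(BJ)/def2-SVP in the gas phase, with geometries and harmonic frequencies of that level; in this class one molecule passes through the saddle point. To the electronic barrier is added the change in zero-point energy, the energy that a molecule's vibrations keep even at absolute zero. This step has an electronic barrier of 88.1 kcal/mol; with zero-point energy it stands at 85.5 kcal/mol: a correction of -2.6 kcal/mol. 257 of this class's steps give a median correction of -2.0 kcal/mol; their middle four fifths span -3.1 kcal/mol to -1.3 kcal/mol; the step told here lies inside that range. To estimate a further step of this class, take 2.0 kcal/mol off its electronic barrier and expect to be within 1.1 kcal/mol, as for at least four in five counted steps. For this step the median correction gives 86.1 kcal/mol, the computed barrier 85.5 kcal/mol: a gap of 0.6 kcal/mol, inside the margin.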